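I take the drawing as it stands: `c1coc(/[CH:6]=[CH:5]/[CH:7]=[CH2:8])c1.FC[CH:2]=[O:1]>>FC[C@@H:2]1[CH2:8][CH:7]=[CH:5][C@H:6](c2ccco2)[O:1]1`. A furan ring sits on C6, at one end of the diene chain. C8, at the other end, is a methylene end with no group on it. C5 and C7 between them carry hydrogen alone. On the other partner, C2 is the aldehyde carbon and O1 its oxygen. A fluoromethyl group sits on C2.

Now I read off what must change. C8-C2 forms. C6-O1 forms. C7-C5 rises to a double bond. C8-C7 and C5-C6 each drop to a single bond, and C2-O1 drops to a single bond as well. The product ring holds six atoms, with the furan ring still on C6.

As drawn, from left to right, this step is a hetero-Diels-Alder reaction of a diene with a heterodienophile.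

What height should I look for? The forecaster reasoned that the furan ring would push electron density into the diene. The forecaster expected the fluorine to make the aldehyde a better acceptor and to lower the barrier. It reasoned that a carbonyl would still be a weaker partner than a carbon-carbon double bond, and that the barrier should stay above the all-carbon case. The forecaster expected a downhill reaction that would release less than the all-carbon case. It reasoned that a strong carbonyl pi bond would be traded away, and that the conjugation of the diene with the furan would be lost.

I fix my terms before I touch a number: energies are given in electronic energy at ωB97M-V/def2-TZVP//B3LYP-D3(BJ)/def2-SVP in the gas phase and a barrier is counted from the separated molecules, unless something else is named. The calculation gives a barrier of 20.2 kcal/mol in electronic energy above the separated molecules at ωB97M-V/def2-TZVP//B3LYP-D3(BJ)/def2-SVP in the gas phase. The blind forecast of 24.0 kcal/mol for the barrier in electronic energy above the separated molecules at ωB97M-V/def2-TZVP//B3LYP-D3(BJ)/def2-SVP in the gas phase proved 3.8 kcal/mol too high.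

That is one barrier of several, so I go through the kinds of energy one at a time. Zero-point energy is the vibrational energy a molecule keeps even at absolute zero. With it I reach a barrier of 22.7 kcal/mol in electronic energy with zero-point energy above the separated molecules at ωB97M-V/def2-TZVP//B3LYP-D3(BJ)/def2-SVP in the gas phase. The barrier, counted from the separated molecules, rises by 2.5 kcal/mol when electronic energy with zero-point energy takes the place of electronic energy at B3LYP-D3(BJ)/def2-SVP in the gas phase. Next comes a barrier of 21.6 kcal/mol in enthalpy above the separated molecules at ωB97M-V/def2-TZVP//B3LYP-D3(BJ)/def2-SVP in the gas phase. Then I write down a barrier of 36.1 kcal/mol in free energy (harmonic, 1 atm) above the separated molecules at ωB97M-V/def2-TZVP//B3LYP-D3(BJ)/def2-SVP in the gas phase. The barrier, counted from the separated molecules, rises by 15.9 kcal/mol when free energy (harmonic, 1 atm) takes the place of electronic energy at B3LYP-D3(BJ)/def2-SVP in the gas phase. Treating the low modes gives a barrier of 36.6 kcal/mol in free energy (low modes after Grimme, 1 atm) above the separated molecules at ωB97M-V/def2-TZVP//B3LYP-D3(BJ)/def2-SVP in the gas phase. The standard state is my last switch, and I note a barrier of 34.2 kcal/mol in free energy (harmonic, 1 M) above the separated molecules at ωB97M-V/def2-TZVP//B3LYP-D3(BJ)/def2-SVP in the gas phase. Its partner with the low modes treated is a barrier of 34.7 kcal/mol in free energy (low modes after Grimme, 1 M) above the separated molecules at ωB97M-V/def2-TZVP//B3LYP-D3(BJ)/def2-SVP in the gas phase.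

Now I keep the geometries and change the level. One set of structures, the saddle point and the minima on both sides as optimised at B3LYP-D3(BJ)/def2-SVP, gives a barrier in electronic energy above the separated molecules in the gas phase of 14.5 kcal/mol at B3LYP-D3(BJ)/def2-SVP, 12.5 kcal/mol at PBE0-D3(BJ)/def2-SVP, 21.0 kcal/mol at ωB97X-D/def2-TZVP and 20.2 kcal/mol at ωB97M-V/def2-TZVP. I measure each against the geometry's own level. From B3LYP-D3(BJ)/def2-SVP to PBE0-D3(BJ)/def2-SVP//B3LYP-D3(BJ)/def2-SVP the barrier, counted from the separated molecules, falls by 2.0 kcal/mol; both barriers are in electronic energy in the gas phase. From B3LYP-D3(BJ)/def2-SVP to ωB97X-D/def2-TZVP//B3LYP-D3(BJ)/def2-SVP the barrier, counted from the separated molecules, rises by 6.5 kcal/mol; both barriers are in electronic energy in the gas phase.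

Where does the step lead? The path ends at a reaction energy of -21.2 kcal/mol in electronic energy between the minima at the two ends of the path at ωB97M-V/def2-TZVP//B3LYP-D3(BJ)/def2-SVP in the gas phase. The geometry's own level has a reaction energy of -17.5 kcal/mol in electronic energy between the minima at the two ends of the path at B3LYP-D3(BJ)/def2-SVP in the gas phase. The calculation also holds a reaction energy of -24.9 kcal/mol in electronic energy between the separate, relaxed molecules of the two sides at ωB97M-V/def2-TZVP//B3LYP-D3(BJ)/def2-SVP in the gas phase. The blind forecast of -18.0 kcal/mol for the reaction energy in electronic energy between the separate, relaxed molecules of the two sides at ωB97M-V/def2-TZVP//B3LYP-D3(BJ)/def2-SVP in the gas phase proved 6.9 kcal/mol too high.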